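At the reactant end of the path lies an open chain of carbon atoms with two double bonds, drawn with its change as `C/[CH:2]=[CH:8]/[CH2:5][CH2:1]/[CH:9]=[CH:7]/c1ccc(Cl)cc1>>C[C@@H:2]([CH:8]=[CH2:5])[C@@H:7](c1ccc(Cl)cc1)[CH:9]=[CH2:1]`. Read from the methyl end, the chain runs C2, C8, C5, C1, C9, C7. C2 carries the methyl group and shares a double bond with C8; C7 carries the chlorophenyl group and shares a double bond with C9. C5 and C1 are the two methylene carbons in the middle, joined by a single bond, and both double bonds are drawn trans.

As drawn, from left to right, this step is a Cope rearrangement.

The two sides of the drawing name the bonds at stake. The outer carbons of the six-atom stretch, C2 and C7, become bonded: C2-C7 forms. The central bond C5-C1 breaks. C8-C5 rises to a double bond and C1-C9 rises to a double bond, while C2-C8 drops to a single bond and C9-C7 drops to a single bond. On the right of the drawing, C2 and C7 are neighbouring stereocentres, each holding one hydrogen and each bearing a vinyl group, with C5 and C1 as the terminal carbons of those groups.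

The setting, unless another is named: electronic energy, B3LYP-D3(BJ)/def2-SVP, the gas phase, with a barrier measured from the minimum at the reactant end of the path. Here by bond order is meant the Wiberg bond order in the IAO basis, by charge the IAO charge. The bonds to watch along the path are C2-C7 and C5-C1. 3% of the way along the stretch of the path in which the bonds change, the electronic energy at B3LYP-D3(BJ)/def2-SVP in the gas phase lies 10.7 kcal/mol above the minimum at the reactant end of the path; C2-C7 measures 2.57 Å (bond order 0.05), C5-C1 measures 1.64 Å (0.92).

At the transition state the six reacting atoms form a ring with a chair shape: they lie roughly as in the chair form of cyclohexane, not as in its boat form. How high is the barrier? The calculation arrives at a barrier that comes to 33.7 kcal/mol above the minimum at the reactant end of the path, in electronic energy at B3LYP-D3(BJ)/def2-SVP in the gas phase. Beside it stands a barrier that comes to 39.2 kcal/mol above the minimum at the reactant end of the path, in electronic energy at ωB97M-V/def2-TZVP//B3LYP-D3(BJ)/def2-SVP in the gas phase. Where on the stretch does the transition state lie? The transition state comes at 52% of the stretch of the path in which the bonds change. What do C2-C7 and C5-C1 measure there? 52% of the way along the stretch of the path in which the bonds change, the electronic energy at B3LYP-D3(BJ)/def2-SVP in the gas phase lies 33.7 kcal/mol above the minimum at the reactant end of the path; C2-C7 measures 2.17 Å (bond order 0.42), C5-C1 measures 2.26 Å (0.34). How much of the change in bond order is made at that point? The two forming and breaking bonds have made 55% of their change in bond order at the transition state, on average: by that measure (under 40% early, over 60% late) it is central; where it lies on the way, in per cent of the stretch, is another measure. The path runs in one stage.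

Beyond the transition state the bonds to read remain C2-C7 and C5-C1. 95% of the way along the stretch of the path in which the bonds change, the electronic energy at B3LYP-D3(BJ)/def2-SVP in the gas phase lies 18.2 kcal/mol above the minimum at the reactant end of the path; C2-C7 measures 1.66 Å (bond order 0.88), C5-C1 measures 2.66 Å (0.05). From the point at 95% of that stretch the energy has 10.1 kcal/mol yet to fall to the minimum at the product end of the path. The calculation puts the step at a reaction energy of 8.1 kcal/mol between the minima at the two ends of the path, in electronic energy at B3LYP-D3(BJ)/def2-SVP in the gas phase.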